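Which bonds change when this vinyl ether rearranges, and how high is the barrier?

Let us begin with the ring of atoms in which the bonds change, and for that we need the reaction as drawn: `Clc1cccc([C@H:3]([O:2][CH:1]=[CH2:4])[CH:8]=[CH2:5])c1>>Clc1cccc(/[CH:3]=[CH:8]/[CH2:5][CH2:4][CH:1]=[O:2])c1`. Walk along the left side from the stereocentre. C3 carries the chlorophenyl ring, one hydrogen, the oxygen O2 and the vinyl carbon C8. O2 also bears C1, and C1 is doubly bonded to the methylene end C4. C8 is doubly bonded to the methylene end C5. Read in sequence, C4, C1, O2, C3, C8 and C5 make an open chain of six atoms, with a methylene carbon at each end. At the transition state these six reacting atoms form a ring, and the calculation gives that ring as a chair.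

Now read the right side of the arrow. C4-C5 is a new bond, and it joins the two methylene ends. O2-C3 breaks, so the chain is cut at its middle. C1-O2 rises to a double bond, which makes O2 and C1 the oxygen and carbon of an aldehyde. C3-C8 rises to a double bond, drawn trans, and the stereocentre at C3 is gone. C4-C1 and C8-C5 each drop to a single bond. One bond forms and one breaks, and the other four change order, all in the same step. The chlorine and the ring carbons stand outside the six reacting atoms.

What does it cost to pass through that chair?

Energies are electronic, at B3LYP-D3(BJ)/def2-SVP; the barrier is counted from the minimum at the reactant end of the path; each number in a solvent rests on single points at the gas-phase geometries and is set against the gas phase; 0.5 kcal/mol or less counts as about the same. For this rearrangement the calculation finds a barrier of 22.8 kcal/mol in the gas phase. Acetonitrile lowers the barrier by 1.8 kcal/mol in the conductor-like model and lowers it by 1.8 kcal/mol in SMD. Toluene lowers the barrier by 0.9 kcal/mol in the conductor-like model and lowers it by 1.2 kcal/mol in SMD. In the conductor-like model the barrier comes out 0.9 kcal/mol lower in acetonitrile than in toluene. Charges are IAO charges. The labelled atoms are C1, O2, C3, C4, C5 and C8 as drawn, and the bonds that change at them are C4-C5, which forms, O2-C3, which breaks, C1-O2 and C3-C8, which each rise to a double bond, and C4-C1 and C8-C5, which each drop to a single bond. The labelled atoms bear about as much charge, whatever its sign, at the transition state as at the reactant end of the path. In every 100 steps computed alike whose labelled atoms bear about as much charge, signs aside, at the transition state, acetonitrile in the conductor-like model lowers the barrier in 48, raises it in 17 and leaves it about the same in 35: this step belongs to the 48 with the lower barrier; in SMD acetonitrile lowers this step's barrier.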